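Start with the drawing, `CC(=O)/[CH:9]=[N+:3](/C)[O-:4].C[C:2]#[C:1]CC#N>>CC(=O)[C@H:9]1[N:3](C)[O:4][C:1](CC#N)=[C:2]1C`, and look at what sits on the reacting atoms. C9 carries a hydrogen and an acetyl group, and it is double-bonded to N3, which carries a methyl group and bears the formal positive charge. O4, attached to N3, bears the formal negative charge. In the other molecule, at the two ends of the triple bond, C2 carries a methyl group and C1 a cyanomethyl group. What must change? Two bonds form, C9-C2 and O4-C1, and they close a five-membered ring of C9, N3, O4, C1 and C2. C9-N3 drops to a single bond, and C2-C1 ends up as a double bond.

As drawn, from left to right, this step is a 1,3-dipolar cycloaddition of a nitrone to an alkyne.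

How high is the barrier of this step? And does one saddle point give you one number, or several? Fix the convention now: the setting, unless another is named: electronic energy, ωB97M-V/def2-TZVP//B3LYP-D3(BJ)/def2-SVP, the gas phase, with a barrier measured from the separated molecules. The calculation gives this step a 10.7 kcal/mol barrier in electronic energy above the separated molecules at ωB97M-V/def2-TZVP//B3LYP-D3(BJ)/def2-SVP in the gas phase.

Keep one thing in mind from here on: the saddle point stays the same, and you are changing only the kind of energy. Going from electronic energy to electronic energy with zero-point energy at B3LYP-D3(BJ)/def2-SVP in the gas phase raises the barrier, counted from the separated molecules, by 1.1 kcal/mol. The step then has an 11.8 kcal/mol barrier in electronic energy with zero-point energy above the separated molecules at ωB97M-V/def2-TZVP//B3LYP-D3(BJ)/def2-SVP in the gas phase.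

And enthalpy? Going from electronic energy to enthalpy at B3LYP-D3(BJ)/def2-SVP in the gas phase moves the barrier, counted from the separated molecules, by 0.5 kcal/mol: the two values count as about the same. The step shows an 11.2 kcal/mol barrier in enthalpy above the separated molecules at ωB97M-V/def2-TZVP//B3LYP-D3(BJ)/def2-SVP in the gas phase.

Now take free energy, with every vibration treated as harmonic. Going from electronic energy to free energy (harmonic, 1 atm) at B3LYP-D3(BJ)/def2-SVP in the gas phase raises the barrier, counted from the separated molecules, by 14.8 kcal/mol. That leaves the step with a 25.5 kcal/mol barrier in free energy (harmonic, 1 atm) above the separated molecules at ωB97M-V/def2-TZVP//B3LYP-D3(BJ)/def2-SVP in the gas phase.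

What about the softest vibrations? The treatment of low modes after Grimme gives each vibration an entropy between that of a harmonic oscillator and that of a free rotor, closer to the rotor the softer the vibration, while zero-point energy and enthalpy stay harmonic. With it the step has a 25.8 kcal/mol barrier in free energy (low modes after Grimme, 1 atm) above the separated molecules at ωB97M-V/def2-TZVP//B3LYP-D3(BJ)/def2-SVP in the gas phase.

Last comes the standard state. The harmonic treatment now shows a 23.6 kcal/mol barrier in free energy (harmonic, 1 M) above the separated molecules at ωB97M-V/def2-TZVP//B3LYP-D3(BJ)/def2-SVP in the gas phase. The treatment after Grimme shows a 23.9 kcal/mol barrier in free energy (low modes after Grimme, 1 M) above the separated molecules at ωB97M-V/def2-TZVP//B3LYP-D3(BJ)/def2-SVP in the gas phase.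

And where does the step lead? The path has a reaction energy that comes to -41.0 kcal/mol in electronic energy between the minima at the two ends of the path at ωB97M-V/def2-TZVP//B3LYP-D3(BJ)/def2-SVP in the gas phase. The path also has a reaction energy that comes to -34.8 kcal/mol in electronic energy between the minima at the two ends of the path at B3LYP-D3(BJ)/def2-SVP in the gas phase.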